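Two new bonds have to be made in `c1ccc([C:9]2=[CH:4]C[CH:8]=[CH:6]2)cc1.CC(=O)[C:2]#[CH:5]>>CC(=O)[C:2]1=[CH:5][C@H:4]2C[C@@H:8]1[CH:6]=[C:9]2c1ccccc1`: C8-C2 and C4-C5. Read the drawing with care and the rest of the bookkeeping appears. C2-C5 drops to a double bond, C8-C6 drops to a single bond, C9-C4 drops to a single bond, and C6-C9 rises to a double bond. C2 carries the acetyl group, C5 carries a hydrogen, and C9 carries the phenyl ring. The five-membered ring of the left-hand molecule has C4 and C8 joined through a methylene carbon. In the product these two atoms are bridgeheads linked three ways: through that methylene carbon, through C9 and C6, and through C5 and C2.

As drawn, from left to right, this step is a Diels-Alder reaction with an alkyne as the dienophile. Turning an acyl group about its bond to the alkyne carbon can give more than one saddle point, and only one of them is given here, so its barrier is not shown to be the lowest; in a check of twelve reactions of ester and ketone alkynes (b3lyp-d3bj with def2-svp, three starts each, one group turned) two or three were found, the next about as high as the lowest on ten.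

What has to be known before a barrier means anything? To begin with, where the structures come from. The saddle point and the minima on both sides were optimised at B3LYP-D3(BJ)/def2-SVP in gas phase, and at the saddle point the reacting atoms form a ring of six atoms. Every other level here is a single point on those geometries. How much, then, does the barrier depend on the level chosen, and in which direction does each change go? An energy needs its convention stated: unless something else is named, an energy here is an electronic energy at B3LYP-D3(BJ)/def2-SVP in the gas phase and a barrier is counted from the separated molecules.

What does the same functional do with another basis set? For this saddle point, in electronic energy in the gas phase, the change from B3LYP-D3(BJ)/def2-SVP to B3LYP-D3(BJ)/6-31G(d)//B3LYP-D3(BJ)/def2-SVP lowers the barrier, counted from the separated molecules, by 1.6 kcal/mol. And what of a different functional with a different basis set? On the same structures, in electronic energy in the gas phase, the change from B3LYP-D3(BJ)/def2-SVP to M06-2X/def2-TZVP//B3LYP-D3(BJ)/def2-SVP raises the barrier, counted from the separated molecules, by 7.3 kcal/mol. Is the remaining level any different in direction or size? In the calculation, in electronic energy in the gas phase, the change from B3LYP-D3(BJ)/def2-SVP to ωB97M-V/def2-TZVP//B3LYP-D3(BJ)/def2-SVP raises the barrier, counted from the separated molecules, by 8.2 kcal/mol.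

A shift says nothing about where a barrier actually stands, and a sceptic asks for the values themselves, in the same order. The optimised saddle point has a barrier of 6.0 kcal/mol above the separated molecules, in electronic energy at B3LYP-D3(BJ)/def2-SVP in the gas phase. A single point on those structures yields a barrier of 4.4 kcal/mol above the separated molecules, in electronic energy at B3LYP-D3(BJ)/6-31G(d)//B3LYP-D3(BJ)/def2-SVP in the gas phase. The next single point yields a barrier of 13.3 kcal/mol above the separated molecules, in electronic energy at M06-2X/def2-TZVP//B3LYP-D3(BJ)/def2-SVP in the gas phase. The remaining one yields a barrier of 14.2 kcal/mol above the separated molecules, in electronic energy at ωB97M-V/def2-TZVP//B3LYP-D3(BJ)/def2-SVP in the gas phase.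

What about the two ends of the step, taken as separate molecules, and does that number also depend on the level? The calculation starts from a -43.7 kcal/mol reaction energy between the separate, relaxed molecules of the two sides, in electronic energy at B3LYP-D3(BJ)/def2-SVP in the gas phase. Beside it stands a -44.7 kcal/mol reaction energy between the separate, relaxed molecules of the two sides, in electronic energy at B3LYP-D3(BJ)/6-31G(d)//B3LYP-D3(BJ)/def2-SVP in the gas phase. Next comes a -39.0 kcal/mol reaction energy between the separate, relaxed molecules of the two sides, in electronic energy at M06-2X/def2-TZVP//B3LYP-D3(BJ)/def2-SVP in the gas phase. The closing single point brings a -42.6 kcal/mol reaction energy between the separate, relaxed molecules of the two sides, in electronic energy at ωB97M-V/def2-TZVP//B3LYP-D3(BJ)/def2-SVP in the gas phase.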